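`[Pd+:2](<-[OH:4][B-:3](O)([c:5]1cccs1)O)([c:6]1nc(c2c(C(C)C)csc2n1)NCc1ccc(O)cc1)<-[P:1](c1ccccc1)(c1ccccc1)c1ccccc1`

Pd2-P1, Pd2-C6 and Pd2-O4 appear on both sides of this step, as does O4-B3, and the thiophene fused to a pyrimidine, which reaches Pd2 through C6 and carries an isopropyl group and a hydroxybenzylamino arm, passes through untouched. The step reads `[Pd+:2](<-[OH:4][B-:3](O)([c:5]1cccs1)O)([c:6]1nc(c2c(C(C)C)csc2n1)NCc1ccc(O)cc1)<-[P:1](c1ccccc1)(c1ccccc1)c1ccccc1>>[Pd:2]([c:5]1cccs1)([c:6]1nc(NCc2ccc(O)cc2)c2c(C(C)C)csc2n1)(<-[P:1](c1ccccc1)(c1ccccc1)c1ccccc1)<-[OH:4][B:3](O)O`. The step is the transmetalation of an aryl boronate to palladium. On the left, Pd2 bears a formal positive charge and B3 a formal negative one; B3 carries O4, further hydroxy groups and a thiophene ring attached through C5. On the right, both formal charges are gone, B3 holds only its hydroxy groups, and O4 still links it to Pd2. Every value below has a single origin. The neural network potential OrbMol v2 produced energies and geometries. C6 lies between the nitrogens of the pyrimidine ring. P1 belongs to triphenylphosphine. The group in motion is the thiophene ring at C5. The bond Pd2-C5 is completed, and C5-B3 is lost. Is C5 already attached to Pd2 in the form it leaves? The drawing leaves it out, but C5 bridges B3 and Pd2 from the start. Which atoms face each other across Pd2 as the ring passes over? At the transition state C5 stands opposite P1, and O4 opposite C6. How far has the transfer run at each point? Pd2-C5 is 2.37 Å in the form it leaves, 2.11 Å in the transition structure and 2.05 Å in the form it reaches. C5-B3 runs from 1.66 Å in the form it leaves to 2.06 Å in the transition structure. What happens meanwhile to the atoms that stay on Pd2? At the saddle point Pd2-P1 comes to 2.31 Å; it is 2.27 Å in the form it leaves and 2.36 Å in the form it reaches. Pd2-C6 is 1.95 Å at all three points. Pd2-O4 moves from 2.15 Å in the form it leaves to 2.19 Å at the saddle point. At the transition state the angle C6-Pd2-O4 comes to 168°; it is 170° in the form it leaves and 174° in the form it reaches. The potential stands in for ωB97M-V in def2-TZVPD. What becomes of the boron centre once the ring has gone? In the form it leaves the total of the angles between the oxygens at B3 is 331°, at the saddle point 346°, in the form it reaches 360°. The energies complete the account. The scale is gas-phase electronic energy, from the starting minimum. The forward step crosses a barrier of 12.8 kcal/mol. The path began from one initial conformer. Counted from the start, the final form is 4.3 kcal/mol lower. The final form faces a barrier of 17.1 kcal/mol for the way back. No further arrangement of the groups round palladium was computed.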